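Bonds to make and break, read off `C1C[O:9][CH:8]([CH3:1])[O:6]1>>C1C[O:9][C-:8]=[O+:6]1.[CH4:1]`: C1-H8 forms, C8-H8 breaks, and C1-C8 breaks. The class of this step gathers steps that start from one molecule, drawn from two public data sets and recomputed at one level, in each of which, as here, a carbon-hydrogen bond forms, a carbon-carbon bond breaks, a carbon-hydrogen bond breaks and a carbon-oxygen single bond becomes a double bond. Membership goes by the changing bonds and by which of them share an atom, not by what else the molecule bears; the largest member has 10 non-hydrogen atoms. The reactant is a saturated five-membered ring of three carbons and two oxygens. Two methylene groups are bonded to each other in it, with O6 on one and O9 on the other. C8 is the ring carbon between the two oxygens, and it carries four single bonds: to O6, to O9, to the methyl carbon C1 and to H8. The two groups that C8 gives up, the methyl group and the hydrogen, are neighbours on that one carbon. C1 already bears three hydrogens of its own, and H8 becomes its fourth. One of the two products is methane. At the saddle point C1, H8 and C8 form a ring of three atoms, with O6 and O9 outside it. In the other product, what is new sits at C8: it bears nothing beyond the two ring oxygens and carries a formal negative charge. C8-O6 rises to a double bond, and O6 carries a formal positive charge. Measured from the minimum at the reactant end of the path, the two barriers share one level, B3LYP-D3(BJ)/def2-SVP in the gas phase, which also gave geometries and harmonic frequencies; in this class one molecule passes through the saddle point. Vibrations keep half a quantum each even at absolute zero: the zero-point energy; its change on the way to the saddle point goes into the barrier. This step's barrier is 80.0 kcal/mol in electronic energy and 75.2 kcal/mol with zero-point energy: a correction of -4.8 kcal/mol. 199 steps counted for the class: a median correction of -4.3 kcal/mol, four in five between -5.3 kcal/mol and -3.2 kcal/mol; this step's correction lies inside that range. Taking 4.3 kcal/mol off the electronic barrier of each of these steps gave the one with zero-point energy to within 1.1 kcal/mol in at least four cases in five: the margin to keep. What the median correction gives here, 75.7 kcal/mol, misses the computed 75.2 kcal/mol by 0.5 kcal/mol: inside the margin.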